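`COC(OC)/[C:1](=[CH:3]/[O:9][C:5](C)=O)[C:8](C)=[O:6]`

A student asks: what does changing the group on C1 from dimethoxymethyl to cyanomethyl do to this acetyl shift?

Let us begin with the drawing, `COC(OC)/[C:1](=[CH:3]/[O:9][C:5](C)=O)[C:8](C)=[O:6]>>COC(OC)/[C:1]([CH:3]=[O:9])=[C:8](\C)[O:6][C:5](C)=O`. The acetyl carbon C5 sits on O9, O9 sits on C3, and C3 is double-bonded to C1. C1 also carries the ketone carbon C8, whose oxygen is O6, and it carries the dimethoxymethyl group. In the other member, `C[C:5](=O)[O:9]/[CH:3]=[C:1](/CC#N)[C:8](C)=[O:6]`, a cyanomethyl group stands on that same atom. As drawn, O6-C5 forms and O9-C5 breaks. In the same step C1-C3 and C8-O6 drop to single bonds, and C8-C1 and C3-O9 rise to double bonds. So the varied group stands on the middle atom of the chain O9, C3, C1, C8, O6, two bonds from either oxygen.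

From these structures the forecaster pictured negative character gathering on O9, O6 and C1 at the transition state. It reasoned that the cyano group would pull density through the methylene and stabilize the charge on C1. The forecaster assumed that the acetal carbon would shield the pull of the two oxygens in the dimethoxymethyl group. The forecaster expected two close barriers and the lower one for the cyanomethyl member.

For the energies, energies are given in electronic energy at ωB97M-V/def2-TZVP//B3LYP-D3(BJ)/def2-SVP in the gas phase, unless something else is named, and a barrier is counted from the reactant at its lowest located minimum. On the order of the two members, the blind forecast that the cyanomethyl member would have the lower barrier does not hold: the barrier in electronic energy above the reactant at its lowest located minimum at ωB97M-V/def2-TZVP//B3LYP-D3(BJ)/def2-SVP in the gas phase for the cyanomethyl member, 20.0 kcal/mol, is higher than that for the dimethoxymethyl member, 15.6 kcal/mol. The blind forecast of 1.5 kcal/mol for the gap by which the cyanomethyl member would lie below the other, both barriers taken in electronic energy above the reactant at its lowest located minimum at ωB97M-V/def2-TZVP//B3LYP-D3(BJ)/def2-SVP in the gas phase, came out 5.9 kcal/mol too large. Read from one member to the other, the barrier in electronic energy above the reactant at its lowest located minimum at ωB97M-V/def2-TZVP//B3LYP-D3(BJ)/def2-SVP in the gas phase of the dimethoxymethyl member lies 4.4 kcal/mol below that of the cyanomethyl member.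

Now look at the two reacting bonds in each transition state, O6-C5 and O9-C5. The bond orders are of Wiberg's kind, in the IAO basis, at B3LYP-D3(BJ)/def2-SVP. The two members are about the same in the mean share of their change in bond order that the two forming and breaking bonds have made, the share of its change in bond order that O6-C5 has made and the share of its change in bond order that O9-C5 has made, all at the transition state. The transition state is central in both members. On how evenly the bonds change, the dimethoxymethyl member shows a synchronicity of 0.97 at the transition state of the dimethoxymethyl member, and the cyanomethyl member shows a synchronicity of 0.92 at the transition state of the cyanomethyl member.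

Then go to the end of the step, where the reaction energy in electronic energy between the separate, relaxed molecules of the two sides at ωB97M-V/def2-TZVP//B3LYP-D3(BJ)/def2-SVP in the gas phase for the cyanomethyl member, 3.8 kcal/mol, and that for the dimethoxymethyl member, 3.0 kcal/mol, are about the same. Beside these stands the geometry calculation, where the barrier in electronic energy above the reactant at its lowest located minimum at B3LYP-D3(BJ)/def2-SVP in the gas phase for the dimethoxymethyl member, 13.2 kcal/mol, is lower than that for the cyanomethyl member, 18.0 kcal/mol.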